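Which nitrogen of this azide ends up on which carbon of the alkene?

Let us begin with what the two routes share. One molecule is `CS(=O)(=O)[N:7]=[N+:3]=[N-:1]`, a chain of three nitrogens with the methylsulfonyl group on N7, the central N3 and the terminal N1. The other is `CO[CH:2]=[CH2:6]`, whose double bond joins C2, which bears the methoxy group, to the methylene end C6. Both routes close these two molecules into one ring of five atoms: N7, N3 and N1 from the azide, C2 and C6 from the alkene. Two bonds form, one to each carbon. In either product C2-C6 drops to a single bond, and N7-N3 drops to a single bond as well.

The routes part over which nitrogen meets which carbon. The substituted carbon at substituted nitrogen path is drawn as `CS(=O)(=O)[N:7]=[N+:3]=[N-:1].CO[CH:2]=[CH2:6]>>CO[C@@H:2]1[N:7](S(C)(=O)=O)[N:3]=[N:1][CH2:6]1`: N7-C2 forms and N1-C6 forms. Read around that ring and you pass C2, N7, N3, N1, C6. The substituted carbon at terminal nitrogen path leads to `CO[C@@H:2]1[N:1]=[N:3][N:7](S(C)(=O)=O)[CH2:6]1`: N7-C6 forms and N1-C2 forms. Around this ring you pass C2, N1, N3, N7, C6.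

That leaves several questions open. How far have the new bonds come at each transition state, and does one of them run ahead of its partner? How high does each transition state stand above the two molecules? And how is charge placed on the nitrogens at each transition state?

Two conventions are needed at this point. Unless something else is named, barriers are counted from the separated molecules and given in electronic energy, in the gas phase, at ωB97M-V/def2-TZVP//B3LYP-D3(BJ)/def2-SVP. The bond orders are of Wiberg's kind, in the IAO basis and the charges are IAO charges, at B3LYP-D3(BJ)/def2-SVP.

Follow the substituted carbon at substituted nitrogen path up to its transition state, where the reacting atoms form a ring of five atoms. The two forming bonds have made 31% of their change in bond order on average at the transition state of the substituted carbon at substituted nitrogen path. Do the two bonds share that progress evenly? Here N1-C6 is further along than N7-C2 at the transition state of the substituted carbon at substituted nitrogen path.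

Now the substituted carbon at terminal nitrogen path, whose reacting atoms also form a ring of five atoms. The two forming bonds have made 35% of their change in bond order on average at the transition state of the substituted carbon at terminal nitrogen path. Asked the same thing about its two bonds, the calculation answers that at the transition state of the substituted carbon at terminal nitrogen path, N7-C6 and N1-C2 are about equally far along. Placed beside each other, the synchronicity at the transition state of the substituted carbon at substituted nitrogen path, 0.60, is smaller than that at the transition state of the substituted carbon at terminal nitrogen path, 0.97. As for overall progress, the mean share of their change in bond order that the two forming bonds have made at the transition state of the substituted carbon at substituted nitrogen path, 31%, and that at the transition state of the substituted carbon at terminal nitrogen path, 35%, are about the same, and the transition state is early in both paths.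

Next comes the height of the two transition states above the shared starting point. From the substituted carbon at substituted nitrogen path to the substituted carbon at terminal nitrogen path the barrier in electronic energy above the separated molecules at ωB97M-V/def2-TZVP//B3LYP-D3(BJ)/def2-SVP in the gas phase goes up by 8.1 kcal/mol, from 15.6 kcal/mol to 23.7 kcal/mol. The substituted carbon at substituted nitrogen path is favoured over the substituted carbon at terminal nitrogen path, of the paths computed. A second pair of barriers stands beside these: the barrier in electronic energy above the separated molecules at B3LYP-D3(BJ)/def2-SVP in the gas phase on the substituted carbon at substituted nitrogen path, 8.2 kcal/mol, is lower than that on the substituted carbon at terminal nitrogen path, 16.8 kcal/mol.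

What about the two products? The reaction energy in electronic energy between the separate, relaxed molecules of the two sides at ωB97M-V/def2-TZVP//B3LYP-D3(BJ)/def2-SVP in the gas phase on the substituted carbon at terminal nitrogen path, -27.5 kcal/mol, is higher than that on the substituted carbon at substituted nitrogen path, -30.5 kcal/mol.

Let us return to the transition states and their charges. On the substituted carbon at substituted nitrogen path the two alkene carbons carry 0.14 e on C2 at the transition state of the substituted carbon at substituted nitrogen path and -0.32 e on C6. On the substituted carbon at terminal nitrogen path they carry 0.06 e on C2 at the transition state of the substituted carbon at terminal nitrogen path and -0.26 e on C6. At the terminal nitrogen, the charge on N1 at the transition state of the substituted carbon at terminal nitrogen path, -0.16 e, is more negative than that at the transition state of the substituted carbon at substituted nitrogen path, -0.12 e. At the sulfonyl-bearing nitrogen, the charge on N7 at the transition state of the substituted carbon at terminal nitrogen path, -0.45 e, is more positive than that at the transition state of the substituted carbon at substituted nitrogen path, -0.54 e.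

Does the barrier go along with the charge on N7 at the transition state?

In this pair the lower barrier in electronic energy above the separated molecules at ωB97M-V/def2-TZVP//B3LYP-D3(BJ)/def2-SVP in the gas phase goes with the more negative charge on N7 at the transition state.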